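Student: A forecaster saw only the structures of this step. How far off were its barrier and its transition state?

Tutor: The forecaster could see the structures, the bonds that change, the level and the medium, and it saw no number of the calculation. Here is the step as drawn: `C/[N+:3]([CH2-:1])=[CH:7]/c1ccc(F)cc1.C[C:4]#[C:6]Br>>C[N:3]1[CH2:1][C:4](C)=[C:6](Br)[C@H:7]1c1ccc(F)cc1`. As drawn, from left to right, this step is a 1,3-dipolar cycloaddition of an azomethine ylide to an alkyne. Partner A is `[CH2-:1]/[N+:3](C)=[CH:7]\c1ccc(F)cc1`, which bears C1, N3 and C7, and partner B is `C[C:4]#[C:6]Br`, which bears C4 and C6.

Let us read the drawing first. In partner A, N3 carries a methyl group and is joined to the methylene end C1 and to C7, which bears the fluorophenyl ring. In partner B, C4 carries a methyl group and C6 carries the bromine. Two bonds form, C7-C6 and C1-C4. The product has a five-membered ring of N3, C1, C4, C6 and C7, with a double bond left between C4 and C6, while C7-N3 has dropped from a double to a single bond.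

Now follow the forecaster. From the structures one would expect partner A to be very reactive, with frontier orbitals high-lying and close together. The forecaster reasoned that the bromine on C6 should help by lowering the empty orbital of partner B. The methyl group on C4 should slightly oppose this, and the aryl ring on C7 should temper partner A a little. The forecaster concluded that the barrier would sit somewhat above that of an unsubstituted ylide with an activated alkene.

For the two new bonds, the forecaster reasoned that the bare methylene C1 should be the more nucleophilic end of partner A, so that C1-C4 should be the shorter one. The forecaster expected C7-C6 to be the longer one, with the fluorophenyl ring on C7 and the bromine on C6. The forecaster concluded that the transition state would be central overall, since one bond should already be fairly developed.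

Now to the calculation. What follows is electronic energy at ωB97M-V/def2-TZVP on geometries from B3LYP-D3(BJ)/def2-SVP in the gas phase, with each barrier counted from the separated molecules, wherever nothing else is named. The path has a single stage, and the saddle point on it has a single imaginary frequency of 271i cm-1. The climb to that point comes out as a 2.3 kcal/mol barrier in electronic energy above the separated molecules at ωB97M-V/def2-TZVP//B3LYP-D3(BJ)/def2-SVP in the gas phase. The blind forecast of 13.0 kcal/mol for the barrier in electronic energy above the separated molecules at ωB97M-V/def2-TZVP//B3LYP-D3(BJ)/def2-SVP in the gas phase turned out 10.7 kcal/mol too high. For the whole step the calculation has a -92.9 kcal/mol reaction energy in electronic energy between the separate, relaxed molecules of the two sides at ωB97M-V/def2-TZVP//B3LYP-D3(BJ)/def2-SVP in the gas phase.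

The next question is what it costs each partner to reach the transition state. The electronic distortion energy of partner A at B3LYP-D3(BJ)/def2-SVP in the gas phase, 4.6 kcal/mol, is smaller than that of partner B, 9.6 kcal/mol. The other term is an electronic interaction energy of -14.4 kcal/mol between the two distorted partners at the transition state at B3LYP-D3(BJ)/def2-SVP in the gas phase.

Now the forming bonds, one at a time. The optimised saddle point has C7-C6 measuring 2.56 Å at the transition state. The forecast of 2.48 Å for C7-C6 turned out 0.08 Å too short, which counts as a hit. The same structure has C1-C4 measuring 2.52 Å. The forecast of 2.22 Å for C1-C4 turned out 0.30 Å too short. For comparison, the product end of the path has C7-C6 measuring 1.52 Å at the product end of the path and C1-C4 measuring 1.51 Å.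

How far have the bonds come at the saddle point? The bond orders are of Wiberg's kind, in the IAO basis and the charges are IAO charges, at B3LYP-D3(BJ)/def2-SVP. The computed structure carries a C7-C6 bond order of 0.17 at the transition state and a C1-C4 bond order of 0.19. The bonds drawn in the partners carry a C7-N3 bond order of 1.30, a C1-N3 bond order of 1.35 and a C6-C4 bond order of 2.57. Partner A has given up 0.15 e of charge at the transition state, and partner B has taken up 0.15 e of charge at the transition state. C7-C6 has made 17% of its change in bond order at the transition state, and C1-C4 has made 19% of its change in bond order. On average the two forming bonds stand at 18% of their change in bond order. The blind forecast that the transition state would be central does not hold: this is an early transition state.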